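The ring of reacting atoms at the saddle point of `C[O:9][CH:8](N)/[CH:7]=[CH:5]\C>>C[O:9][CH:5](C)/[CH:7]=[CH:8]/N` holds four atoms: O9, C8, C7 and C5. What changes in this step is this: a carbon-oxygen bond forms, a carbon-oxygen bond breaks, a carbon-carbon single bond becomes a double bond and a carbon-carbon double bond becomes a single bond; the class of this step holds steps that start from one molecule, taken from two public data sets and computed anew, that share one pattern of such changes with it. Of a structure only the changing bonds, and which of them have an atom in common, decide on membership; 10 non-hydrogen atoms is the largest member's size. The reactant is an open chain with one double bond, C7-C5, drawn with the cis arrangement of its two substituents: a methyl group on C5 and the carbon C8 on C7. Each of C5 and C7 carries one hydrogen. C8 is a saturated carbon that bears three groups besides its hydrogen: the chain atom C7, an amino group and a methoxy group, whose oxygen is O9. The amino nitrogen carries two hydrogens, and the reactant has no formal charge. C5 stands two bonds from C8 along the chain, with C7 between them. In the step, the C8-O9 bond breaks and the C5-O9 bond forms; the C7-C5 bond drops to a single bond and the C8-C7 bond rises to a double bond. The product is drawn with its new double bond C8-C7 in the trans arrangement, between the amino group on C8 and C5 on C7. C5 is now a saturated carbon bearing the methoxy group, the methyl group, a hydrogen and C7; C8 now bears the amino group and one hydrogen. The two barriers told here count from the minimum at the reactant end of the path; in this class one molecule passes through the saddle point; all at B3LYP-D3(BJ)/def2-SVP, geometries and harmonic frequencies too, as an ideal gas at 298.15 K and 1 atm. A Gibbs free energy of activation adds to the electronic barrier the changes in zero-point energy, thermal enthalpy and, times minus the temperature, entropy. -2.6 kcal/mol: that is the correction of this step, whose barrier is 50.1 kcal/mol in electronic energy and 47.5 kcal/mol in free energy. In the 284 steps counted for this class the median correction is -2.2 kcal/mol, four in five from -3.3 kcal/mol to -0.7 kcal/mol; this step's correction lies inside that range. The rule to carry over: electronic barrier less 2.2 kcal/mol gives the barrier in free energy, within 1.5 kcal/mol for at least four in five counted steps. Tried on this step: 50.1 kcal/mol with 2.2 kcal/mol taken off comes to 47.9 kcal/mol; the calculation gives 47.5 kcal/mol: 0.4 kcal/mol off, inside the margin.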